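Look at what sits around the reacting atoms in `Br[c:3]1[cH:1][cH:6]o[cH:8]1.c1coc([CH:7]=[O:4])n1>>Br[C:3]1=[CH:1][C@H:6]2O[C@@H:8]1[C@@H:7](c1ncco1)[O:4]2`. On the furan ring, C6 and C8 both flank the ring oxygen, and bromine stands on C3, right beside C8. On the aldehyde, C7 carries the oxazole ring and is double-bonded to O4.

What has to change? C8-C7 forms and C6-O4 forms, so a new ring closes across the furan. C7-O4 drops to a single bond, as do C8-C3 and C1-C6, while C3-C1 rises to a double bond. The transition state is endo, with the reacting atoms in a ring of six atoms. The step drawn here, read from left to right, is a hetero-Diels-Alder reaction of a diene with a heterodienophile.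

What should this cost you? The forecaster reasoned that the furan ring would have to give up a real stabilisation. It argued that the carbonyl pi bond would be a poor partner, since a carbon-oxygen sigma bond in a bicyclic framework should pay back too little for it. It thought the oxazole on C7 would help a little by lowering the carbonyl's empty orbital. The forecaster concluded that these losses would nearly cancel the gain from the two new sigma bonds.

How high is the barrier, then? First fix your terms: the setting, unless another is named: electronic energy, ωB97M-V/def2-TZVP//B3LYP-D3(BJ)/def2-SVP, the gas phase, with a barrier measured from the separated molecules. You get a 20.4 kcal/mol barrier at ωB97M-V/def2-TZVP//B3LYP-D3(BJ)/def2-SVP in the gas phase, in electronic energy, above the separated molecules. The blind forecast of 27.0 kcal/mol for the barrier in electronic energy above the separated molecules at ωB97M-V/def2-TZVP//B3LYP-D3(BJ)/def2-SVP in the gas phase turned out 6.6 kcal/mol too high.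

What happens when you change the level? Level after level on the same structures (the saddle point and the minima on both sides, from B3LYP-D3(BJ)/def2-SVP), the barrier in electronic energy above the separated molecules in the gas phase reads 20.2 kcal/mol at B3LYP-D3(BJ)/def2-SVP, 18.6 kcal/mol at M06-2X/6-31G(d), 18.4 kcal/mol at PBE0-D3(BJ)/def2-TZVP, 21.2 kcal/mol at ωB97X-D/def2-SVP and 20.4 kcal/mol at ωB97M-V/def2-TZVP.

How far does each one sit from the level that made the geometries? Take them in turn. Set against B3LYP-D3(BJ)/def2-SVP, M06-2X/6-31G(d)//B3LYP-D3(BJ)/def2-SVP lowers the barrier, counted from the separated molecules, by 1.6 kcal/mol; both barriers are in electronic energy in the gas phase. Next, set against B3LYP-D3(BJ)/def2-SVP, PBE0-D3(BJ)/def2-TZVP//B3LYP-D3(BJ)/def2-SVP lowers the barrier, counted from the separated molecules, by 1.8 kcal/mol; both barriers are in electronic energy in the gas phase. For the last one, set against B3LYP-D3(BJ)/def2-SVP, ωB97X-D/def2-SVP//B3LYP-D3(BJ)/def2-SVP moves the barrier, counted from the separated molecules, by 1.0 kcal/mol: the two values count as about the same; both barriers are in electronic energy in the gas phase.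

Where does the step lead? The path ends with a reaction energy of 4.3 kcal/mol at ωB97M-V/def2-TZVP//B3LYP-D3(BJ)/def2-SVP in the gas phase, in electronic energy, between the minima at the two ends of the path. The calculation gives a reaction energy of 11.4 kcal/mol at B3LYP-D3(BJ)/def2-SVP in the gas phase, in electronic energy, between the minima at the two ends of the path. The step also has a reaction energy of -1.1 kcal/mol at ωB97M-V/def2-TZVP//B3LYP-D3(BJ)/def2-SVP in the gas phase, in electronic energy, between the separate, relaxed molecules of the two sides. On where the step ends, the blind forecast of -4.0 kcal/mol for the reaction energy in electronic energy between the separate, relaxed molecules of the two sides at ωB97M-V/def2-TZVP//B3LYP-D3(BJ)/def2-SVP in the gas phase turned out 2.9 kcal/mol too low.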